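On seeing `[H]/[N:9]=[C:8](\C)C(=O)/[C:6](C)=[C:5](\C)N` beside `C[C:8]1=[NH+:9][C@:5](C)(N)[C:6](C)=C1[O-]`, the forecaster thought of a ring closure in which nothing breaks. The drawn structures show that much to anyone: C5-N9 forms, and with it a ring of five atoms closes, made of C8, N9, C5, C6 and the carbonyl carbon. In the reactant C5 carries an amino group and a methyl group and is doubly bonded to C6. In the product C5 has four single bonds, C6 is doubly bonded to the former carbonyl carbon, N9 bears a formal positive charge, and the former carbonyl oxygen, now singly bonded, bears a formal negative one.

The forecaster reasoned that a neutral molecule would here give a species with separated charges, and that no surroundings would be there to steady them. It reasoned further that the conjugation of the open chain would be given up on closure. The forecaster judged the imine nitrogen a weak nucleophile, in the mistaken belief that its lone pair would have to turn out of conjugation to reach C5; that lone pair lies in the plane of the imine, already outside the π system. The forecaster also argued that closing a five-membered ring onto the double bond should force an awkward angle of attack. A carbon atom with four substituents, two of them nitrogen, was expected to add to the cost. From all this the forecaster concluded that the product should lie above the reactant, and that the transition state should therefore look like the product. The barrier was expected to be high, and the new bond was expected to be close to complete at the saddle point.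

At the saddle point the calculation gives a C5-N9 distance of 1.98 Å at the transition state. On the electronic quantities, the bond orders are of Wiberg's kind, in the IAO basis and the charges are IAO charges, at B3LYP-D3(BJ)/def2-SVP on the data set's geometries. The calculation gives a C5-N9 bond order of 0.41 at the transition state, and C5-N9 stands at 46% of its change in bond order. The two neighbouring bonds show a C8-N9 bond order of 1.74 and a C6-C5 bond order of 1.11. The charges at the two joining atoms come out as -0.36 e on N9 and 0.27 e on C5.

The question of height comes next, and for it a convention is needed: what follows is electronic energy at B3LYP-D3/TZVP in the gas phase wherever nothing else is named, with each barrier counted from the reactant as the data set optimised it on its own. The energies are the RGD1 data set's own, at B3LYP-D3/TZVP; the set assigned the saddle point to this reaction with a trained classifier and reports no path followed from it at a DFT level; bond orders and charges are ours, at B3LYP-D3(BJ)/def2-SVP on the data set's geometries. For the closure the calculation gives a 23.8 kcal/mol barrier in electronic energy at B3LYP-D3/TZVP in the gas phase (above the reactant as the data set optimised it on its own). Between the two sides it gives a reaction energy of 14.3 kcal/mol in electronic energy at B3LYP-D3/TZVP in the gas phase (between the molecules of the two sides, each as the data set optimised it on its own). For the reopening of the ring it gives a reverse barrier of 9.4 kcal/mol in electronic energy at B3LYP-D3/TZVP in the gas phase (above the product as the data set optimised it on its own).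

The verdicts can now be set down item by item. On the height of the barrier: the blind forecast of 32.0 kcal/mol for the barrier in electronic energy at B3LYP-D3/TZVP in the gas phase (above the reactant as the data set optimised it on its own) was 8.2 kcal/mol too high. On the position of the saddle point: the blind forecast that the transition state would be late does not hold: the saddle point is central. On the length of the new bond: the blind forecast of 1.95 Å for C5-N9 at the transition state was 0.03 Å too short, which counts as a hit.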